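A: How high is the barrier of this step, and how far does that number differ from level to level?

B: Start with the drawing: `C[C:1]([CH-:9][N+:7](C1OCCO1)=[CH2:8])=[C:4](C)[CH3:5]>>C/[C:1](=[CH:9]/[N:7](C1OCCO1)[CH3:8])[C:4](C)=[CH2:5]`. In the reactant, N7 carries a formal plus charge and its neighbour C9 a formal minus charge. N7 also bears a ring of five atoms, two of them oxygen, attached through the carbon between the two oxygens, and it is double-bonded to C8, a methylene end. C9 is bonded to C1, which bears a methyl group and a double bond to C4. C4 carries two methyl groups, and one of them, C5, holds H5.

The step drawn here, read from left to right, is a [1,6] shift of hydrogen from a methyl group, cis to the dipole on the far carbon of the vinyl group, to the methylene end of a vinyl azomethine ylide, giving an N-methyl-1-aminodiene.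

Reading the two sides against each other, H5-C8 forms and H5-C5 breaks. C5-C4 rises to a double bond, and so does C1-C9. C4-C1 drops to a single bond, and so does N7-C8. The product as drawn carries no formal charges.

The saddle point and the minima on both sides of it were optimised at B3LYP-D3(BJ)/def2-SVP, in the gas phase. Every other level is a single point on those structures. So three questions are open. What barrier belongs to the geometry's own level? What do the other levels give on the same structures? How far does each of them lie from the geometry's own value?

The setting, unless another is named: electronic energy, B3LYP-D3(BJ)/def2-SVP, the gas phase, with a barrier measured from the reactant at its lowest located minimum. In the calculation, the step carries a 2.8 kcal/mol barrier at B3LYP-D3(BJ)/def2-SVP in the gas phase, in electronic energy, above the reactant at its lowest located minimum. One single point on these structures brings a 3.1 kcal/mol barrier at B3LYP/def2-SVP//B3LYP-D3(BJ)/def2-SVP in the gas phase, in electronic energy, above the reactant at its lowest located minimum. The other single point yields a 5.8 kcal/mol barrier at ωB97M-V/def2-TZVP//B3LYP-D3(BJ)/def2-SVP in the gas phase, in electronic energy, above the reactant at its lowest located minimum.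

Now the reaction energies, in the same order of levels. The geometry's own level comes out with a reaction energy of -26.6 kcal/mol at B3LYP-D3(BJ)/def2-SVP in the gas phase, in electronic energy, between the reactant and the product, each at its lowest located minimum. The first single point brings a reaction energy of -26.9 kcal/mol at B3LYP/def2-SVP//B3LYP-D3(BJ)/def2-SVP in the gas phase, in electronic energy, between the reactant and the product, each at its lowest located minimum. The second yields a reaction energy of -31.2 kcal/mol at ωB97M-V/def2-TZVP//B3LYP-D3(BJ)/def2-SVP in the gas phase, in electronic energy, between the reactant and the product, each at its lowest located minimum.

That leaves the last question, on the barrier, taken in the same order.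

From B3LYP-D3(BJ)/def2-SVP to B3LYP/def2-SVP//B3LYP-D3(BJ)/def2-SVP the barrier, counted from the reactant at its lowest located minimum, moves by 0.3 kcal/mol: the two values count as about the same; both barriers are in electronic energy in the gas phase. From B3LYP-D3(BJ)/def2-SVP to ωB97M-V/def2-TZVP//B3LYP-D3(BJ)/def2-SVP the barrier, counted from the reactant at its lowest located minimum, rises by 3.0 kcal/mol; both barriers are in electronic energy in the gas phase.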